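The forecaster had the structures before it, the bonds that change, the level and the medium. No number from the calculation was in its hands. The reaction as drawn is `O=[c:7]1[o:4][c:9](-c2ccc(-c3ncco3)cc2)[n:3][s:8]1>>O=[C:7]=[O:4].c1coc(-c2ccc([C:9]#[N+:3][S-:8])cc2)n1`.

As drawn, from left to right, this step is a loss of carbon dioxide from a 1,3,4-oxathiazol-2-one to a nitrile sulfide.

What do the structures show? The reactant holds a five-membered ring, closed in the sequence C7, O4, C9, N3, S8. C7 carries the carbonyl oxygen outside the ring and is bonded to O4 and S8. C9 carries the aryl group and is bonded to O4 and N3. Two ring bonds break, C9-O4 and S8-C7. Carbon dioxide departs with C7 and O4, and the nitrile sulfide keeps C9, N3 and S8.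

How high should the barrier be? The forecaster reasoned that the price would be that of breaking the two ring bonds. It expected the gain of two strong pi bonds to repay part of that price.

How far should each bond stretch at the transition state? The forecaster reasoned that S8-C7 would be a long, weak link between a soft sulfur and a carbonyl carbon. It expected that bond to stretch furthest. The forecaster thought C9-O4 would be shorter and stiffer, conjugated with the ring and the aryl group. It expected a much smaller stretch in that bond.

Where should the transition state stand on the path? The forecaster expected it around the middle, a central transition state.

The energy comes next. For the energies, the level is ωB97M-V/def2-TZVP//B3LYP-D3(BJ)/def2-SVP in the gas phase and the energies are given in electronic energy, unless something else is named; a barrier is counted from the minimum at the reactant end of the path. The step as a whole comes with a reaction energy in electronic energy between the minima at the two ends of the path at ωB97M-V/def2-TZVP//B3LYP-D3(BJ)/def2-SVP in the gas phase that comes to 17.5 kcal/mol. The calculation gives a barrier in electronic energy above the minimum at the reactant end of the path at ωB97M-V/def2-TZVP//B3LYP-D3(BJ)/def2-SVP in the gas phase that comes to 41.7 kcal/mol. The blind forecast of 33.0 kcal/mol for the barrier in electronic energy above the minimum at the reactant end of the path at ωB97M-V/def2-TZVP//B3LYP-D3(BJ)/def2-SVP in the gas phase lies 8.7 kcal/mol under the calculated value.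

Now the geometry of the ring as it opens. The optimised structures place C9-O4 at 1.37 Å at the reactant end of the path and C9-O4 at 2.05 Å at the transition state. The forecast of 1.85 Å for C9-O4 is 0.20 Å shorter than the calculated value.

The sulfur side of the ring has S8-C7 at 1.79 Å at the reactant end of the path and S8-C7 at 2.20 Å at the transition state. The forecast of 2.35 Å for S8-C7 is 0.15 Å longer than the calculated value and counts as a hit. But the guess that S8-C7 would stretch furthest does not hold: C9-O4 lengthens more.

What remains is the look of the transition state. Here, by bond order is meant the Wiberg bond order in the IAO basis, by charge the IAO charge, at B3LYP-D3(BJ)/def2-SVP. The two breaking bonds stand at C9-O4 with a bond order of 0.27 at the transition state and S8-C7 with a bond order of 0.52. Two of the bonds that remain in the fragments show C9-N3 with a bond order of 2.21 and C7-O4 with a bond order of 1.55.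

The charges on the ring atoms go with this picture of bonds in motion. The carbon bound for carbon dioxide has 0.37 e on C7 at the reactant end of the path and 0.52 e on C7 at the transition state. Its ring neighbour shows -0.30 e on O4 at the reactant end of the path and -0.43 e on O4 at the transition state. The sulfur has 0.35 e on S8 at the reactant end of the path and 0.11 e on S8 at the transition state.

How far has each breaking bond come? C9-O4 has covered 74% of the way to its product bond order. In the same structure, S8-C7 has covered 50% of the way to its product bond order. Along the path C9-O4 changes before S8-C7. The path has a single stage. The two breaking bonds have made 62% of their change in bond order on average at the transition state. The blind forecast that the transition state would be central does not hold: this is a late transition state.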